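Start from the drawing: `CC[C:3]#[C:8][CH2:1][O:4][S:9]c1ccccc1>>CC[C:3](=[C:8]=[CH2:1])[S@:9](c1ccccc1)=[O:4]`. On the left, the methylene carbon C1 stands between the alkyne carbon C8 and the oxygen O4. That oxygen is tied to the sulfur S9, and S9 carries a phenyl ring. The other alkyne carbon, C3, carries an ethyl group. On the right, the sulfur is bonded to C3 and keeps both its phenyl ring and its oxygen, and the methylene carbon has become the end of an allene. Reading across, C3-S9 forms and C1-O4 breaks. In the same step C3-C8 drops from a triple to a double bond, C8-C1 rises to a double bond, and O4-S9 rises to a double bond.

As drawn, from left to right, this step is a [2,3]-sigmatropic rearrangement of a propargylic sulfenate to an allenyl sulfoxide.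

The saddle point and the minima on both sides were optimised at B3LYP-D3(BJ)/def2-SVP, and at the saddle point the reacting atoms form a ring of five atoms. Every other level here is a single point on those same structures. How high is the barrier for this move, and how far does that number differ from one level to the next? The setting, unless another is named: electronic energy, B3LYP-D3(BJ)/def2-SVP, the gas phase, with a barrier measured from the reactant at its lowest located minimum.

Four other levels go on these structures, and the shifts come before the barriers. The first keeps the basis set: in electronic energy in the gas phase, the change from B3LYP-D3(BJ)/def2-SVP to B3LYP/def2-SVP//B3LYP-D3(BJ)/def2-SVP raises the barrier, counted from the reactant at its lowest located minimum, by 1.3 kcal/mol. The second changes the basis set alone: in electronic energy in the gas phase, the change from B3LYP-D3(BJ)/def2-SVP to B3LYP-D3(BJ)/def2-TZVP//B3LYP-D3(BJ)/def2-SVP lowers the barrier, counted from the reactant at its lowest located minimum, by 6.3 kcal/mol. The third brings in a new functional on that same basis set: in electronic energy in the gas phase, the change from B3LYP-D3(BJ)/def2-SVP to ωB97M-V/def2-TZVP//B3LYP-D3(BJ)/def2-SVP raises the barrier, counted from the reactant at its lowest located minimum, by 1.7 kcal/mol. The fourth brings in another functional and another basis set: in electronic energy in the gas phase, the change from B3LYP-D3(BJ)/def2-SVP to ωB97X-D/6-311+G(d,p)//B3LYP-D3(BJ)/def2-SVP raises the barrier, counted from the reactant at its lowest located minimum, by 4.8 kcal/mol.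

Now the barriers themselves, in the same order of levels. Keeping the structures of the saddle point and of the minima on both sides as B3LYP-D3(BJ)/def2-SVP gave them, the barrier in electronic energy above the reactant at its lowest located minimum in the gas phase is 22.8 kcal/mol at B3LYP-D3(BJ)/def2-SVP, 24.1 kcal/mol at B3LYP/def2-SVP, 16.5 kcal/mol at B3LYP-D3(BJ)/def2-TZVP, 24.5 kcal/mol at ωB97M-V/def2-TZVP and 27.6 kcal/mol at ωB97X-D/6-311+G(d,p).

How does the product stand against the reactant across the same levels? The calculation has a 7.5 kcal/mol reaction energy in electronic energy between the reactant and the product, each at its lowest located minimum at B3LYP-D3(BJ)/def2-SVP in the gas phase. Next comes an 8.9 kcal/mol reaction energy in electronic energy between the reactant and the product, each at its lowest located minimum at B3LYP/def2-SVP//B3LYP-D3(BJ)/def2-SVP in the gas phase. The change of basis set brings a -4.0 kcal/mol reaction energy in electronic energy between the reactant and the product, each at its lowest located minimum at B3LYP-D3(BJ)/def2-TZVP//B3LYP-D3(BJ)/def2-SVP in the gas phase. The third level has a -0.7 kcal/mol reaction energy in electronic energy between the reactant and the product, each at its lowest located minimum at ωB97M-V/def2-TZVP//B3LYP-D3(BJ)/def2-SVP in the gas phase. The fourth has a 6.0 kcal/mol reaction energy in electronic energy between the reactant and the product, each at its lowest located minimum at ωB97X-D/6-311+G(d,p)//B3LYP-D3(BJ)/def2-SVP in the gas phase.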